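Groups on the reacting atoms, as drawn in `Brc1ccc(/[CH:8]=[CH:1]/[CH2:6][O:2][C:3]#[N:7])cc1`: C8 is an alkene carbon with one hydrogen and the para-bromophenyl group, the bromine sitting on the ring carbon opposite the point where C8 is attached. C1, the other alkene carbon, has one hydrogen and is bonded to the methylene carbon C6. The aryl group and C6 are drawn trans across the C1-C8 double bond. C6 has two hydrogens and O2, and O2 is bonded to C3, the carbon of the cyano group, whose nitrogen is N7. N7 is the end of the chain and carries nothing else. The molecule is an organic cyanate: aryl group, three-carbon allyl chain, oxygen, cyano group.

Reading along the chain gives C8, C1, C6, O2, C3, N7, and at the transition state these reacting atoms form a ring of six atoms. A new N7-C8 bond forms and O2-C6 breaks. In the same step C1-C8 drops to a single bond, C6-C1 rises to a double bond, C3-O2 rises to a double bond, and N7-C3 goes from a triple bond to a double bond. The benzene ring and the carbon-bromine bond are absent from this list of changes.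

The product is `Brc1ccc([C@@H:8]([N:7]=[C:3]=[O:2])[CH:1]=[CH2:6])cc1`. The para-bromophenyl group stays on C8, which now carries that group, one hydrogen, N7 and C1, and is drawn as a stereocentre with a defined configuration. C1 and C6 are now a vinyl group on C8, with C6 as a methylene end. N7, C3 and O2 make up the isocyanate group, attached through N7, with O2 as its outer atom.

For this reaction's class there is a card, counted over 46 reactions that we computed ourselves; as drawn, each is a [3,3]-sigmatropic rearrangement of an allylic cyanate or thiocyanate to an isocyanate or isothiocyanate, and each has a path that joins its two ends; all of them vary in the (E) group on the end carbon of the allyl part of the cyanate. Energies are electronic energies at ωB97M-V/def2-TZVP//B3LYP-D3(BJ)/def2-SVP in the gas phase; a barrier counts from the minimum at the reactant end of the path. Eight of ten barriers of the card lie between 13.1 kcal/mol and 19.0 kcal/mol; the median is 18.0 kcal/mol. How far such an estimate carries, the members show: left out in turn and given the median of the others, they are missed by 1.6 kcal/mol on the mean; for 76% of them the estimate lies within two kcal/mol. Made without this reaction, the estimate is 18.0 kcal/mol. The barrier from the calculation itself is 18.1 kcal/mol. That lies inside the span of the card's middle eight tenths. The estimate missed by 0.1 kcal/mol, too low; that is smaller than the card's mean error of 1.6 kcal/mol. At the saddle point, N7-C8 measures 2.42 Å to 2.59 Å in eight of ten of the card's reactions, 2.49 Å by the card's estimate and 2.52 Å in the calculation; O2-C6 measures 2.03 Å to 2.10 Å in eight of ten of the card's reactions, 2.06 Å by the card's estimate and 2.10 Å in the calculation. By how far its bonds have changed, this is a central transition state.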